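Start with what hangs on the atoms that react, all of it plain from the drawing: `COC(=O)C[N+:7](=[CH2:4])[O-:5].C[C:3]#[C:9]Br>>COC(=O)C[N:7]1[CH2:4][C:9](Br)=[C:3](C)[O:5]1`. The step drawn here, read from left to right, is a 1,3-dipolar cycloaddition of a nitrone to an alkyne.

On the nitrone `[CH2:4]=[N+:7]([O-:5])CC(=O)OC`, C4 is a bare methylene end, carrying two hydrogens and a double bond to N7. N7 holds the formal positive charge, and O5, bonded to it, holds the formal negative charge. The third substituent on N7 is a methylene carbon that carries a methyl ester, which puts the ester group next to the reacting atoms, one carbon away from N7. That ester group comes through to the product unchanged. On the alkyne `C[C:3]#[C:9]Br`, the two ends of the triple bond carry different groups: C3 has a methyl group and C9 has a bromine atom.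

Now read the atoms across the arrow. C4 bonds to C9, the carbon with the bromine, and O5 bonds to C3, the carbon with the methyl group. Two bonds form, C4-C9 and O5-C3, and none breaks. C4-N7 drops to a single bond. C9-C3, a triple bond in the alkyne, stands as a double bond in the product. N7 and O5 stay joined, with a single bond between them as drawn on both sides.

The product `COC(=O)C[N:7]1[CH2:4][C:9](Br)=[C:3](C)[O:5]1` is a five-membered ring with N7, C4, C9, C3 and O5 in that order around it. The alkyne brings two carbons into this ring, and the nitrone brings three atoms, C4, N7 and O5. Every substituent stays on its atom: the bromine on C9, the methyl group on C3, the ester side chain on N7, and the two hydrogens on C4, now a ring methylene. The formal charges on N7 and O5 are gone in the drawing of the product, where N7 is a neutral nitrogen with three single bonds and O5 has two single bonds, one to N7 and one to C3. The path of this step runs through one saddle point, where the reacting atoms form a ring of five atoms.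

Energies are electronic, at B3LYP-D3(BJ)/def2-SVP in the gas phase, counted from the complex of the two partners; how far a bond has come means the share made of its change in Wiberg bond order between the path's two ends. 12.6 kcal/mol is the barrier, -51.0 kcal/mol the reaction energy. At the saddle point C4-C9 measures 2.21 Å (bond order 0.31) and O5-C3 measures 2.25 Å (bond order 0.24). At the saddle point the two forming bonds have come 27% of their way on the mean; its class, 223 steps computed alike, has a median of 31%, with eight of ten from 28% to 33%: this step lies at the lower edge of that span, within a point of its end. Up to a reaction energy of -43.3 kcal/mol, their median, these steps make up the more downhill half, with saddle points at a median of 29%; the other half at 32%: in this class the bonds have come less far at the saddle points of the more downhill steps; this step is of the more downhill half. Over 87 classes computed alike the classes' saddle points lie at a median of 27% in the most downhill third of the classes, by their median reaction energies (-107.9 kcal/mol to -31.5 kcal/mol), of 39% in the middle third and of 51% in the third at the uphill end (-9.5 kcal/mol to +39.7 kcal/mol); this step's class, at -43.3 kcal/mol, stands in the first third; for related steps textbooks know this direction, the more downhill the earlier the saddle point, as the Hammond postulate. Within 3 points of the median of this step's class: there lie eight of ten or more of its steps, and so much a next step of the class has to allow for; less far the more downhill that next step is.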